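On the left of `C[C:3](=O)[O:2]/[CH:5]=[CH:1]\[CH:8]=[N:4]\C1OCCO1>>C[C:3](=O)[N:4](C1OCCO1)/[CH:8]=[CH:1]\[CH:5]=[O:2]`, C3 is the carbonyl carbon of an acetate: it carries a methyl group and a doubly bonded oxygen, and its third bond runs to O2. O2 sits on C5, which carries one hydrogen and is double-bonded to C1, and that double bond is drawn cis. C1 carries one hydrogen and is joined by a single bond to C8, the imine carbon, which is double-bonded to N4. O2, C5, C1, C8 and N4 make a chain of five atoms, with the acetyl group on the oxygen end. Besides C8, N4 bears a single carbon substituent. That substituent is a saturated ring of five members, and two of them are oxygens, one on each side of the attachment carbon. In the reaction the acetyl group moves from one end of the chain to the other: N4-C3 forms and O2-C3 breaks. Along the chain, C8-C1 rises to a double bond and C5-O2 rises to a double bond, while N4-C8 drops to a single bond and C1-C5 drops to a single bond. The product is new at both ends: N4, with C3 on it, is an amide nitrogen, and C5, with O2, is an aldehyde carbon.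

36 reactions that we have computed ourselves make up a card (the numbers of one class's reactions, counted together) of this reaction's class: each is, as drawn, a 1,5-shift of an acyl group from oxygen to nitrogen; all of them start from a 3-(methylimino)prop-1-enyl carboxylate, carbonate, carbamate or thiocarbonate, a 3-(methylimino)prop-1-enyl acetate with a group at position 2, a 3-iminoprop-1-enyl acetate with a carbon group other than methyl on nitrogen, or a 3-(methylimino)prop-1-enyl carboxylate with methyl at position 1 (the carbon that bears oxygen) and a carbon group at position 3 (the imine carbon). Measured from the minimum at the reactant end of the path, every barrier here is an electronic energy at ωB97M-V/def2-TZVP//B3LYP-D3(BJ)/def2-SVP in the gas phase. Half of the card's barriers lie under 10.2 kcal/mol, half over it; the middle eight tenths reach from 7.3 kcal/mol to 15.5 kcal/mol. As an estimate for a member left out, the median of the others has a mean absolute error of 2.1 kcal/mol; for 58% of the members it lies within two kcal/mol. Without this reaction in the count the card's median, its estimate, is 10.1 kcal/mol. This reaction's own calculation finds a barrier of 12.7 kcal/mol. Held against the range that eight in ten of the card's barriers fill, this barrier lies inside it. The estimate is 2.6 kcal/mol too low; this miss is about as large as the card's mean error, 2.1 kcal/mol. At the saddle point, in eight of ten of the card's reactions N4-C3 measures between 1.83 Å and 1.88 Å; the card's estimate is 1.84 Å, the calculated length 1.87 Å; in eight of ten of the card's reactions O2-C3 measures between 1.50 Å and 1.60 Å; the card's estimate is 1.54 Å, the calculated length 1.61 Å.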